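`Cc1cccc([C:6]#[N+:5][S-:7])c1.C[C:2]#[CH:3]>>Cc1cccc(-[c:6]2[n:5][s:7][cH:3][c:2]2C)c1`

`Cc1cccc([C:6]#[N+:5][S-:7])c1.OC[C:2]#[CH:3]>>Cc1cccc(-[c:6]2[n:5][s:7][cH:3][c:2]2CO)c1`

One class holds both reactions shown: taken from left to right as drawn, either one is a 1,3-dipolar cycloaddition of a nitrile sulfide to an alkyne.

The single change between the two structures lies on C2: the methyl member has a methyl group there, the hydroxymethyl member a hydroxymethyl group. On the left-hand side of each reaction stand two separate molecules. One is the same nitrile sulfide in both members: a chain of C6, N5 and S7 with a tolyl ring on C6, a triple bond C6-N5, a formal positive charge on N5 and a formal negative charge on S7. The other is a terminal alkyne with the triple bond C2-C3, a hydrogen on C3 and the changed group on C2. On the right-hand side of each reaction stands one molecule, an isothiazole, whose ring has five atoms. Two new bonds are present there, C6-C2 and S7-C3, and they close the ring through C6, N5, S7, C3 and C2. C6-N5 and C2-C3, drawn triple on the left-hand side, stand as ring bonds on the right-hand side, and the formal charges are gone. The changed group sits directly on C2 on both sides: on an alkyne carbon on the left, on a ring carbon bonded to C6 on the right. In the hydroxymethyl member, the methylene carbon bonded to C2 bears the hydroxyl oxygen.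

Both reaction energies are defined alike: the difference between the separate, relaxed molecules of the two sides, with the left-hand side subtracted; which member has the lower, that is the more negative, reaction energy is said only for differences above 1.0 kcal/mol; in the solvent model no structure is relaxed again: reactants and products stand as optimised in the gas phase; neither the kind of energy nor the level changes: each number is an electronic reaction energy at B3LYP-D3(BJ)/def2-SVP.

In the gas phase the methyl member shows a reaction energy of -76.2 kcal/mol, the hydroxymethyl member one of -81.4 kcal/mol; the difference comes to 5.2 kcal/mol, and the lower value belongs to the hydroxymethyl member.

In a conductor-like polarizable continuum model of toluene, -74.4 kcal/mol is computed as the reaction energy of the methyl member, -79.4 kcal/mol as that of the hydroxymethyl member; the two differ by 5.0 kcal/mol, with the hydroxymethyl member the lower.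

Subtracting the methyl member's reaction energy from the hydroxymethyl member's gives the energy of a formal exchange: the hydroxymethyl member's reaction forwards, the methyl member's backwards.

On going from the gas phase to the conductor-like model of toluene the reaction energy of the methyl member shifts by +1.8 kcal/mol, the one of the hydroxymethyl member by +2.0 kcal/mol; the difference was -5.2 kcal/mol and becomes -5.0 kcal/mol: a change of 0.2 kcal/mol.

For 363 pairs from 281 reactions of the class, a reaction energy shifts by 1.8 kcal/mol in the median, a difference by 0.2 kcal/mol (sizes only); eight in ten differences change by 0.6 kcal/mol at most; for the 186 pairs that can be ranked in the gas phase, the ranking in the conductor-like model of toluene is the same in 176, reversed in none and too close to call in 10; that count includes this pair.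

If a further pair from the class is to be judged, the difference in the gas phase is kept as the estimate in the conductor-like model of toluene, with 0.6 kcal/mol either way covering eight cases out of ten; the lower member stays the lower in 176 of 186 pairs that can be ranked; the 0.2 kcal/mol of a difference compares with 1.8 kcal/mol for a reaction energy on its own: at least double; what is measured is the change of medium, not the error of the continuum model.

The rule, applied to this pair, misses by 0.2 kcal/mol, within the 0.6 kcal/mol allowed; in the gas phase as in the conductor-like model of toluene, the lower reaction energy belongs to the hydroxymethyl member.

How often such an estimate holds was counted on some computed cases of the class; for further cases it may hold less often.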